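Question: for the ring closure `[H]/N=[C:8](\C/[CH:3]=[N:6]\[H])[O:9]C>>[H]/N=[C:8]1/C[CH:3]([O:9]C)[NH:6]1`, what did a forecast made from the structures alone say about the barrier, the lengths of the changing bonds and the look of the transition state, and what does the calculation give?

The forecaster pictured a ring closure joined to a shift of the methoxy group in one event. It reasoned that the lone pair on N6 would attack C8, and that O9 would leave C8 and be handed to C3. The forecaster thought that the small new ring and the number of bonds changing at once should make the barrier large. It reasoned that the exocyclic imine on C8 and the bridging lone pairs on O9 would give some help. For C8-N6 the forecaster expected a bond advanced but not complete at the transition state, since the ring should close only after the oxygen has left. For C8-O9 it expected a bond stretched but still substantially intact, because the methoxy transfer was thought to be the later part of the event. The forecaster concluded that the transition state should be central.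

Now the structures as drawn. The reactant `[H]/N=[C:8](\C/[CH:3]=[N:6]\[H])[O:9]C` is an open chain in which one methylene group joins C8 and C3. C8 carries the methoxy oxygen O9 and a doubly bonded nitrogen, and C3 is doubly bonded to N6. In the product `[H]/N=[C:8]1/C[CH:3]([O:9]C)[NH:6]1`, C8, the methylene carbon, C3 and N6 make up a ring of four atoms, and O9 sits on C3. Between these two pictures C8-N6 forms, C3-O9 forms and C8-O9 breaks. C3-N6 drops to a single bond. The reacting atoms C8, O9, C3 and N6 themselves form a ring of four atoms at the saddle point.

The question that comes next is how these atoms stand at the saddle point. The calculation gives lengths of 2.33 Å for C8-N6 and 1.74 Å for C3-O9 and 2.22 Å for C8-O9 at the transition state. For the bond orders a convention is needed: bond orders are Wiberg bond orders in the IAO basis and charges are IAO charges, at B3LYP-D3(BJ)/def2-SVP on the data set's geometries. The calculation finds a C8-N6 bond order of 0.21 at the transition state and a C8-O9 bond order of 0.21. The migrating oxygen shows a C3-O9 bond order of 0.53, and the former double bond shows a C3-N6 bond order of 1.46. On how far each bond has come: C8-N6 has made 19% of its change in bond order, C3-O9 has made 54% of its change in bond order, and C8-O9 has made 82% of its change in bond order. On the breaking bond and the ring-closing bond: C8-O9 is further along than C8-N6 at the transition state. The forecaster's guess that the methoxy transfer would be the later part of the event does not hold. Averaged over the set, the three forming and breaking bonds have made 52% of their change in bond order on average at the transition state, and the calculation gives a synchronicity of 0.68 at the transition state. The charges at the two atoms that O9 bridges are a charge of 0.40 e on C8 at the transition state and a charge of 0.15 e on C3. The two heteroatoms carry a charge of -0.51 e on O9 and a charge of -0.63 e on N6.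

With the geometry in hand, the energies can be asked for. For these, the level is B3LYP-D3/TZVP in the gas phase and the energies are given in electronic energy, unless something else is named; a barrier is counted from the reactant as the data set optimised it on its own. The RGD1 data set reports no path followed from this saddle point at a DFT level; it assigned the saddle point to this reaction with a trained classifier; the energies, at B3LYP-D3/TZVP, are the set's own, and the bond orders and charges are ours, at B3LYP-D3(BJ)/def2-SVP on the set's geometries. The calculation gives a 75.6 kcal/mol barrier in electronic energy at B3LYP-D3/TZVP in the gas phase (above the reactant as the data set optimised it on its own). For the balance between the two sides it gives a 6.8 kcal/mol reaction energy in electronic energy at B3LYP-D3/TZVP in the gas phase (between the molecules of the two sides, each as the data set optimised it on its own). For the way back it gives a reverse barrier of 68.8 kcal/mol in electronic energy at B3LYP-D3/TZVP in the gas phase (above the product as the data set optimised it on its own).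

The verdicts, item by item. On the barrier: the blind forecast of 43.0 kcal/mol for the barrier in electronic energy at B3LYP-D3/TZVP in the gas phase (above the reactant as the data set optimised it on its own) was 32.6 kcal/mol too low. On the ring-closing bond: the blind forecast of 1.98 Å for C8-N6 at the transition state was 0.35 Å too short. On the bond to the departing oxygen: the forecast of 1.85 Å for C8-O9 was 0.37 Å too short. On the position of the saddle point: the blind forecast that the transition state would be central holds: the saddle point is central.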